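Two bonds have to be made in `C/[N+:5]([CH2-:2])=[CH:7]\C#N.C[C:8](C)=[CH2:1]>>C[N:5]1[CH2:2][C:8](C)(C)[CH2:1][C@H:7]1C#N`: C7-C1 and C2-C8. The step drawn here, read from left to right, is a 1,3-dipolar cycloaddition of an azomethine ylide to an alkene. The ylide `[CH2-:2]/[N+:5](C)=[CH:7]/C#N` is an open chain of three atoms, C2, N5 and C7. The nitrogen N5 carries the formal positive charge and a methyl group, and a double bond joins it to C7, which bears one hydrogen and the cyano group. The methylene carbon C2 carries the formal negative charge and is drawn with a single bond to N5. The alkene `[CH2:1]=[C:8](C)C` has an unsubstituted methylene end, C1, and a second end, C8, that bears two methyl groups. The drawing pairs C1 with the cyano-bearing carbon C7, and C8 with the methylene carbon C2. C1-C8 drops to a single bond, as does the double bond between the nitrogen and C7, and the formal charges are gone. The product `C[N:5]1[CH2:2][C:8](C)(C)[CH2:1][C@H:7]1C#N` is a neutral five-membered ring containing N5, in which C7 is a stereocentre and C8 is a quaternary carbon. The geometries come from B3LYP-D3(BJ)/def2-SVP; the barriers, electronic energies in the gas phase, count from the separated molecules. 11.5 kcal/mol at B3LYP/def2-SVP, 2.5 kcal/mol at B3LYP-D3(BJ)/def2-SVP: this step's barrier moves by -9.0 kcal/mol between the two. Eight of ten of the 61 steps of its class computed alike show a move between -10.1 kcal/mol and -7.9 kcal/mol, with a median of -9.1 kcal/mol: this step lies inside that span. For a next step computed alike expect the barrier at B3LYP-D3(BJ)/def2-SVP within 1.2 kcal/mol of its barrier at B3LYP/def2-SVP plus the class's median: in the class itself that held for eight of ten or more of the steps. Left as it stands, this step's 11.5 kcal/mol at B3LYP/def2-SVP lies 9.0 kcal/mol from its barrier at B3LYP-D3(BJ)/def2-SVP; the sum with the median, 2.4 kcal/mol, is 0.1 kcal/mol off, within the allowance. This step belongs to the 61 steps counted.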